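How much energy does it take to open the four-membered ring in this fluorinated ketone, and what happens to its bonds?

Look at the groups in the drawing first: `O=[C:9]1[CH:4]=[CH:8][C@:2]1(F)c1ccncc1>>O=[C:9]=[CH:4]/[CH:8]=[C:2](\F)c1ccncc1`. C2 carries the fluorine atom and a six-membered ring that holds one nitrogen atom, and its further neighbours are C8 and C9. C9 is the carbonyl carbon, with its oxygen double-bonded to it. C4 and C8 each carry one hydrogen atom. The reactant holds a four-membered ring of carbon atoms. Walk around it: C9 is bonded to C4, C4 is double-bonded to C8, C8 is bonded to C2, and C2 closes the circuit to C9.

Now look to the right of the arrow. The ring is gone, and the four carbons form an open chain with C9 at one end and C2 at the other. C9-C2 breaks, and no new bond forms in its place. C9-C4 rises to a double bond, so C9 has two double bonds, one to oxygen and one to C4: that is a ketene group. C8-C2 also rises to a double bond, and C2 keeps its fluorine atom and its nitrogen-bearing ring. C4-C8 drops to a single bond. C2 has four neighbours on the left of the arrow and three on the right. The nitrogen-bearing ring keeps all its bonds.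

Both sides hold identical atoms, so reactant and product are isomers: nothing enters and nothing leaves. What remains to ask is how much energy it takes to pass from the closed ring to the open chain.

No structure was relaxed in a solvent: each number there rests on single points at the gas-phase geometries and is set against the gas phase; energies are electronic, at B3LYP-D3(BJ)/def2-SVP, the barrier counted from the minimum at the reactant end of the path; 0.5 kcal/mol or less counts as about the same. In the calculation, this ring opening has a barrier of 27.2 kcal/mol in the gas phase. Acetonitrile raises the barrier by 1.0 kcal/mol in the conductor-like model and raises it by 1.3 kcal/mol in SMD. Toluene raises the barrier by 0.5 kcal/mol in the conductor-like model and raises it by 0.9 kcal/mol in SMD: the first counts as about the same as in the gas phase. Between the two solvents in the conductor-like model the barrier differs by 0.5 kcal/mol, which counts as about the same. The charges are IAO charges. The labelled atoms are the carbonyl carbon C9, the fluorine-bearing C2 and the ring carbons C4 and C8 as drawn, and the bonds that change at them are C9-C2, which breaks, C9-C4 and C8-C2, which each rise to a double bond, and C4-C8, which drops to a single bond. At the transition state the labelled atoms bear about as much charge, signs aside, as at the reactant end of the path. Take 100 steps computed alike whose labelled atoms bear about as much charge, signs aside, at the transition state: acetonitrile in the conductor-like model lowers the barrier in 51 of them, leaves it about the same in 33 and raises it in 16; this step is among the 16 with the higher barrier; in SMD acetonitrile raises this step's barrier.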